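`C#C[C:1](=[O:8])[CH2:2][OH:6]`

I start with the bonds. C2-H2 breaks. O6-H6 breaks. C1-H2 forms. O8-H6 forms. That is two bonds broken and two bonds made, all inside one molecule.

Now the structures. The reactant is `C#C[C:1](=[O:8])[CH2:2][OH:6]`. C1 is a carbonyl carbon, double-bonded to O8, and it carries the ethynyl group. C2 sits next to it and holds H2 and the hydroxyl oxygen O6, which holds H6. The product is `C#C[C@H:1]([OH:8])[CH:2]=[O:6]`. There C1 holds the former H2 and the hydroxyl group made of O8 and the former H6. C2 is now the carbonyl carbon of an aldehyde.

I follow the two hydrogens. H2 goes from C2 to the neighbouring carbon C1. H6 goes from O6 to O8. The double bond changes sides as well. C1-O8 drops to a single bond. O6-C2 rises to a double bond. The ethynyl group stays on C1 and takes no part as drawn.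

I count the reacting atoms: C1, C2, O6, O8, H6, H2. At the saddle point these form a ring of six atoms. I accept that and move on.

What do I want to know next? How high is the barrier for moving both hydrogens in the same step? How does the product end of the path lie against the reactant end? And what does each level say about the same saddle point?

I need a convention. Here barriers are counted from the minimum at the reactant end of the path; unless something else is named they are given in electronic energy, in the gas phase, at B3LYP-D3(BJ)/def2-SVP.

I take the geometry's own level as the start. For the climb the calculation finds a barrier of 42.8 kcal/mol in electronic energy above the minimum at the reactant end of the path at B3LYP-D3(BJ)/def2-SVP in the gas phase. For the two ends of the path it gives a reaction energy of 5.2 kcal/mol in electronic energy between the minima at the two ends of the path at B3LYP-D3(BJ)/def2-SVP in the gas phase.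

The saddle point and both minima keep their optimised geometries. Every further level is a single point on them.

Next level by name. The single points yield a barrier of 46.9 kcal/mol in electronic energy above the minimum at the reactant end of the path at M06-2X/def2-TZVP//B3LYP-D3(BJ)/def2-SVP in the gas phase. As for the shift, in electronic energy in the gas phase, the change from B3LYP-D3(BJ)/def2-SVP to M06-2X/def2-TZVP//B3LYP-D3(BJ)/def2-SVP raises the barrier, counted from the minimum at the reactant end of the path, by 4.1 kcal/mol. The two ends come out with a reaction energy of 3.9 kcal/mol in electronic energy between the minima at the two ends of the path at M06-2X/def2-TZVP//B3LYP-D3(BJ)/def2-SVP in the gas phase.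

One level remains. Here I read a barrier of 46.1 kcal/mol in electronic energy above the minimum at the reactant end of the path at ωB97M-V/def2-TZVP//B3LYP-D3(BJ)/def2-SVP in the gas phase. Between the end minima there is a reaction energy of 3.9 kcal/mol in electronic energy between the minima at the two ends of the path at ωB97M-V/def2-TZVP//B3LYP-D3(BJ)/def2-SVP in the gas phase. For the shift against the geometry's own level, in electronic energy in the gas phase, the change from B3LYP-D3(BJ)/def2-SVP to ωB97M-V/def2-TZVP//B3LYP-D3(BJ)/def2-SVP raises the barrier, counted from the minimum at the reactant end of the path, by 3.3 kcal/mol.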